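A cyclopropane carbon stands next to both ends of the diene, and a methoxymethyl group stands on the aldehyde carbon, in the reaction as drawn: `C1CC12[CH:3]=[CH:2][CH:8]=[CH:6]2.COC[CH:4]=[O:5]>>COC[C@H:4]1[C@H:3]2C3(CC3)[C@H:6]([CH:8]=[CH:2]2)[O:5]1`. As drawn, from left to right, this step is a hetero-Diels-Alder reaction of a diene with a heterodienophile.

The diene `[CH:2]1=[CH:3]C2([CH:6]=[CH:8]1)CC2` is a five-membered carbon ring with two double bonds, C3-C2 and C8-C6, linked through the single bond C2-C8. The fifth ring atom bears no hydrogen. It is a spiro carbon, shared with a cyclopropane ring that it completes with two methylene groups. This spiro carbon is bonded to C3 and to C6, the two ends of the diene, and each of these ends bears one hydrogen. The inner carbons C2 and C8 also bear one hydrogen each.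

The partner `COC[CH:4]=[O:5]` is methoxyacetaldehyde, and its carbon-oxygen double bond is C4-O5. C4 bears one hydrogen and a methylene group that carries a methoxy group. O5 bears nothing else.

Two bonds form. C3-C4 forms between one end of the diene and the aldehyde carbon, and C6-O5 forms between the other end and the aldehyde oxygen. C3-C2 drops to a single bond, C8-C6 drops to a single bond, and C4-O5 drops to a single bond, while C2-C8 rises to a double bond.

The product `COC[C@@H:4]1[O:5][C@H:6]2[CH:8]=[CH:2][C@@H:3]1C21CC1` holds a new six-membered ring with one oxygen in it, and the spiro carbon bridges C3 and C6 with its cyclopropane ring intact. C4 now bears O5, C3, one hydrogen and the methoxymethyl group.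

Barriers from the separated molecules, in electronic energy, in the gas phase, on geometries optimised at B3LYP-D3(BJ)/def2-SVP. At B3LYP-D3(BJ)/def2-SVP this step's barrier is 18.9 kcal/mol, at ωB97M-V/def2-TZVP 22.6 kcal/mol: a move by +3.7 kcal/mol. Its class, 638 steps computed alike, has a median of +5.2 kcal/mol for that change, with eight of ten from +1.3 kcal/mol to +9.4 kcal/mol: this step lies inside that span. For a next step of this class computed alike: add the class's median to the barrier at B3LYP-D3(BJ)/def2-SVP and allow for 4.2 kcal/mol: so near the sum came to the barrier at ωB97M-V/def2-TZVP in eight of ten or more of these steps. On this step itself 18.9 kcal/mol with the median added gives 24.1 kcal/mol, 1.5 kcal/mol from the 22.6 kcal/mol at ωB97M-V/def2-TZVP: within that allowance.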